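`CCC(=O)[N-:5][N+:3](C)=[CH2:2].N#CC[C:6]#[CH:4]`

Start with the drawing. In the left partner, N5 carries the propanoyl group, with its carbonyl carbon directly on that nitrogen, and a formal negative charge. Its neighbour N3 carries a methyl group and a formal positive charge, and N3 is double-bonded to C2, a methylene end with two hydrogens. In the other partner, C4 is the terminal alkyne carbon with one hydrogen. C6 is its inner partner and carries a cyanomethyl group, so the cyano group stands one carbon away from C6. The reaction as drawn: `CCC(=O)[N-:5][N+:3](C)=[CH2:2].N#CC[C:6]#[CH:4]>>CCC(=O)[N:5]1[N:3](C)[CH2:2][C:6](CC#N)=[CH:4]1`

As drawn, from left to right, this step is a 1,3-dipolar cycloaddition of an azomethine imine to an alkyne.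

Now compare the two sides atom by atom. C2 becomes joined to C6, and N5 becomes joined to C4, so two bonds form: C2-C6 and N5-C4. The methylene end therefore goes to the substituted alkyne carbon, and the acylated nitrogen goes to the terminal one. C2-N3 drops to a single bond. C6-C4 is drawn triple on the left and double on the right. The drawn product holds a five-membered ring. Going round it, the atoms are N5, N3, C2, C6 and C4. N3 and N5 are both neutral as drawn on the right, and each keeps its own group. C4 keeps its hydrogen, and C2 keeps both of its hydrogens.

Points to chase along the path: the place of the transition state, its height, and how far the forming bonds have come there. First the conventions: energies are given in electronic energy at B3LYP-D3(BJ)/def2-SVP in the gas phase and a barrier is counted from the complex of the two partners, unless something else is named. Also, by bond order is meant the Wiberg bond order in the IAO basis, by charge the IAO charge.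

Take C2 and C6, then N5 and C4, on the way up: at 26% of the stretch of the path in which the bonds change, the electronic energy at B3LYP-D3(BJ)/def2-SVP in the gas phase is 10.5 kcal/mol above the complex of the two partners, with C2-C6 at 2.47 Å (bond order 0.16), N5-C4 at 2.33 Å (0.18).

Where does the transition state lie? The transition state comes at 36% of the stretch of the path in which the bonds change.

How high is it? The calculation gives an 11.4 kcal/mol barrier at B3LYP-D3(BJ)/def2-SVP in the gas phase, in electronic energy, above the complex of the two partners. Right beside it stands a 14.9 kcal/mol barrier at ωB97M-V/def2-TZVP//B3LYP-D3(BJ)/def2-SVP in the gas phase, in electronic energy, above the complex of the two partners.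

How far have the two forming bonds come at that saddle point? Early or late is judged here by the bond orders: on average the two forming bonds have come 25% of their way at the transition state (early under 40%, late over 60%), which makes it early; the place on the way, in per cent of the stretch, is a second measure.

The path runs in one stage.

On the far side of the saddle point, C2-C6 and N5-C4 are again the bonds to look at: at 98% of the stretch of the path in which the bonds change, the electronic energy at B3LYP-D3(BJ)/def2-SVP in the gas phase is 42.0 kcal/mol below the complex of the two partners, with C2-C6 at 1.54 Å (bond order 0.97), N5-C4 at 1.53 Å (1.01).

The point at 98% of that stretch is not the path's end: its energy stands 17.5 kcal/mol above the minimum at the product end of the path.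

The path as a whole comes out with a -59.5 kcal/mol reaction energy at B3LYP-D3(BJ)/def2-SVP in the gas phase, in electronic energy, between the minima at the two ends of the path.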